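The bonds at stake in `C[C:7]1(C)[CH2:3][N:9](c2ccccc2F)[C:4]1=O>>C[C:7](C)=[CH2:3].O=[C:4]=[N:9]c1ccccc1F` are C7-C4 and C3-N9, and both have to break. The step drawn here, read from left to right, is a [2+2] cycloreversion of a beta-lactam to an alkene and an isocyanate. The starting molecule is built around a four-membered ring. On that ring, C7 bears two methyl groups, C3 is a methylene carbon, N9 bears a fluorophenyl group with the fluorine ortho to N9, and C4 is the carbonyl carbon. In the drawn products, C7-C3 rises to a double bond in the alkene, and N9-C4 rises to a double bond in the isocyanate.

The drawing leaves several questions open. Do the two bonds go in a single passage over one saddle point, or does an intermediate stand between reactant and products? If there is one saddle point, how far has each bond come there? Does it lie nearer the reactant or the products? What happens to the charge on the nitrogen? How high is the barrier, and where does the step end?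

The path runs in one stage. For what comes next, charges are IAO charges and bond orders are Wiberg bond orders in the IAO basis, at B3LYP-D3(BJ)/def2-SVP. The starting ring has C7-C4 measuring 1.54 Å at the reactant end of the path and C3-N9 measuring 1.47 Å. The optimised structure of the crossing point has C7-C4 at 1.92 Å and C3-N9 at 2.23 Å at the transition state. In terms of bond orders, the bond order of C7-C4 at the transition state, 0.43, is larger than that of C3-N9, 0.20. Measured against the whole change, C7-C4 has made 52% of its change in bond order at the transition state, and C3-N9 has made 79% of its change in bond order. Along the path C7-C4 lags behind C3-N9, with a synchronicity of 0.80 at the transition state. For the two bonds that end up double, the structure carries a bond order of 1.36 for C7-C3 at the transition state and a bond order of 1.50 for N9-C4. On average the two breaking bonds stand at 66% of their change in bond order, and the saddle point is late.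

What does the nitrogen do as C3-N9 opens? In the calculation, N9 carries -0.16 e on N9 at the reactant end of the path and then -0.39 e on N9 at the transition state. For the carbon at the other end of that bond, the values are -0.13 e on C3 at the reactant end of the path and then -0.08 e on C3 at the transition state.

That leaves the energy of the passage. Here the level is ωB97M-V/def2-TZVP//B3LYP-D3(BJ)/def2-SVP in the gas phase, energies are told in electronic energy and a barrier is measured from the reactant at its lowest located minimum, save where something else is named. The calculation gives a barrier that comes to 59.2 kcal/mol above the reactant at its lowest located minimum, in electronic energy at ωB97M-V/def2-TZVP//B3LYP-D3(BJ)/def2-SVP in the gas phase. The step ends with a 17.3 kcal/mol reaction energy between the separate, relaxed molecules of the two sides, in electronic energy at ωB97M-V/def2-TZVP//B3LYP-D3(BJ)/def2-SVP in the gas phase.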